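Problem: formic hydrazide and formamidine exchange partners in `N[NH:5][CH:9]=O.[H]/N=[CH:4]\N>>[H]/N=[C:4](\N)[CH:9]=O.N[NH2:5]`. How high is the barrier, and where between the two sides does the transition state stand? The RGD1 data set gives the saddle point and the energies: electronic energies at B3LYP-D3/TZVP in the gas phase, each side as the set optimised it, each molecule on its own. Ours, on the set's geometries, are the bond orders (Wiberg, IAO basis) and the IAO charges, at B3LYP-D3(BJ)/def2-SVP. The set assigned the saddle point to this reaction with a trained classifier, and it reports no path followed from it at a DFT level.

I read the structures. In `N[NH:5][CH:9]=O` the formyl carbon C9 is bonded to N5. In `[H]/N=[CH:4]\N` the amidine carbon C4 carries H4. In the products C9 sits on C4, and the former H4 sits on N5 of hydrazine. So C9-C4 forms and N5-H4 forms. C4-H4 breaks and N5-C9 breaks. That makes four bonds, and the reacting atoms close a ring of four atoms at the transition state.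

What do the four distances look like there? The optimised saddle point has C9-C4 at 2.56 Å and N5-H4 at 1.08 Å and C4-H4 at 1.78 Å and N5-C9 at 1.55 Å at the transition state.

How do the two bonds to H4 compare with the two bonds at C9? On the forming pair, at the transition state, N5-H4 is further along than C9-C4. On the breaking pair, C4-H4 is further along than N5-C9 at the transition state. In shares: C4-H4 has made 82% of its change in bond order at the transition state, and C9-C4 has made 18% of its change in bond order.

Where does that place the transition state as a whole? I take the mean: on average the four forming and breaking bonds stand at 51% of their change in bond order. By that count the transition state is central.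

How high is the climb? The calculation finds a barrier of 64.5 kcal/mol above the separate reactants. For the balance between the two sides I note a 13.9 kcal/mol reaction energy. The way back has a reverse barrier above the separate products that comes to 50.6 kcal/mol.

The answer: a barrier of 64.5 kcal/mol above the separate reactants at B3LYP-D3/TZVP; a central transition state.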